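`FC(F)(F)[C:3](=[O:4])[O:6][CH2:5][CH2:1]C(F)(F)F`

You have one bond to make here, H1-O4, and two to break, H1-C1 and C5-O6, and you can find all three in the reaction as drawn: `FC(F)(F)[C:3](=[O:4])[O:6][CH2:5][CH2:1]C(F)(F)F>>FC(F)(F)[C:3]([OH:4])=[O:6].FC(F)(F)[CH:1]=[CH2:5]`. The step drawn here, read from left to right, is an ester pyrolysis (syn elimination of an acid from a carboxylic or carbonic ester).

What are you given? One molecule, an ester of trifluoroacetic acid whose alcohol part is a two-carbon chain capped by a trifluoromethyl group. Walk along it from the acid end. C3 is the carbonyl carbon: it carries a trifluoromethyl group, a double bond to O4 and a single bond to O6. O6 is the ester oxygen, and it links C3 to C5. C5 is a methylene carbon, bonded to O6 and to C1. C1 is another methylene carbon, and it bears H1, one further hydrogen and the second trifluoromethyl group.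

Where does H1 go? It leaves C1 for O4, the carbonyl oxygen of the ester group. In the same step C5-O6 breaks, which parts the chain from the acid end. What happens to the remaining bonds among these atoms? C1-C5 rises to a double bond. O6-C3 rises to a double bond, and C3-O4 drops to a single bond.

You end with two molecules. One is trifluoroacetic acid, with the former H1 now on O4 and O6 as its carbonyl oxygen. The other is an alkene with a new double bond, where C1 keeps its trifluoromethyl group and C5 is the methylene end. At the saddle point the reacting atoms H1, O4, C3, O6, C5 and C1 form a ring of six atoms.

Counted from the reactant at its lowest located minimum: electronic energies, gas phase, geometries from B3LYP-D3(BJ)/def2-SVP throughout. The barrier of this step: 47.2 kcal/mol at B3LYP/def2-SVP; 47.0 kcal/mol at B3LYP-D3(BJ)/def2-SVP; the move, -0.2 kcal/mol. Of its class 202 steps are computed alike: for them that move has a median of -0.2 kcal/mol, and eight of ten lie between -1.0 kcal/mol and +0.7 kcal/mol: this step lies inside that span. Between B3LYP/def2-SVP and B3LYP-D3(BJ)/def2-SVP the class's median move is small, -0.2 kcal/mol: on a next step of this class computed alike it is the allowance that counts: 0.9 kcal/mol around the barrier at B3LYP/def2-SVP with the median added, as in eight of ten or more of these steps. For this step the sum is 47.0 kcal/mol and the barrier at B3LYP-D3(BJ)/def2-SVP 47.0 kcal/mol: 0.0 kcal/mol apart, within the allowance; with nothing added the two barriers lie 0.2 kcal/mol apart; this step is itself among the 202 steps counted.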